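What barrier and what transition state belong to the step `C[Se@:6]([CH2:2][C:3](C(F)F)=[CH2:1])=[O:7]>>C[Se:6][O:7][CH2:1][C:3](C(F)F)=[CH2:2]`? The answer has two parts: what could be reasoned from the drawing alone, and what the calculation then gives.

The forecaster could see the structures, the bonds that change, the level of theory, the medium and the question; it could see no number of the calculation. The drawing offers a good deal. Selenium Se6 carries a methyl group, the oxygen O7 and the methylene carbon C2. C2 is joined to C3, and C3 bears the difluoromethyl group and a double bond to the terminal carbon C1. The step drawn here, read from left to right, is a [2,3]-sigmatropic rearrangement of an allylic sulfoxide or selenoxide (the Mislow-Evans type). In the drawn product, the C1-O7 bond is new and the C2-Se6 bond is lost. The C1-C3 bond drops to a single bond, C3-C2 rises to a double bond, and Se6-O7 drops to a single bond. Selenium thus goes from three bonded neighbours to two, while the oxygen ends up linked to both selenium and C1. The two ends of the allyl unit swap their roles: C1 becomes the methylene carbon bound to oxygen, and C2 becomes the terminal alkene carbon. The methyl group stays on selenium and the difluoromethyl group stays on C3. At the transition state, the reacting atoms Se6, O7, C1, C3 and C2 form a ring of five atoms.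

The forecaster reasoned that the step should be facile because the selenium-oxygen bond would be strongly polarised and its oxygen nucleophilic. It reasoned that the carbon-selenium bond would be long and weak. The forecaster argued that the product would relieve the charge separation of the reactant. The forecaster expected a barrier below that of comparable sulfoxide rearrangements. It thought that the difluoromethyl group would make C1 slightly more electrophilic toward the attacking oxygen, and it expected this to ease the step a little. The forecaster expected the carbon-selenium bond to be stretched considerably at the transition state, and it expected the carbon-oxygen bond to be still long and only partly formed. The forecaster concluded that a facile step releasing energy should have an early transition state.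

Now the calculation, beginning with the saddle point itself. The optimised structure has a single imaginary frequency of 293i cm-1. The path runs in one stage. In the motion of that mode, C1-O7 makes up 76% of the stretching of the two forming and breaking bonds in the imaginary mode, and C2-Se6 makes up 24% of the stretching of the two forming and breaking bonds in the imaginary mode.

The lengths come next, beginning with the bond that breaks. The path opens with C2-Se6 measuring 2.03 Å at the reactant end of the path. The saddle point has C2-Se6 measuring 2.45 Å at the transition state. The forecast of 2.35 Å for C2-Se6 proved 0.10 Å too short, which counts as a hit.

The bond that forms is the second length to examine. The path closes with C1-O7 measuring 1.42 Å at the product end of the path. The saddle point shows C1-O7 measuring 2.03 Å at the transition state. The forecast of 2.15 Å for C1-O7 proved 0.12 Å too long, which counts as a hit.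

The electrons are the next topic. By bond order is meant the Wiberg bond order in the IAO basis, by charge the IAO charge, at B3LYP-D3(BJ)/def2-SVP. The selenium atom pairs 1.10 e on Se6 at the reactant end of the path with 0.79 e on Se6 at the transition state. The oxygen atom at the other end of that bond pairs -0.87 e on O7 at the reactant end of the path with -0.70 e on O7 at the transition state. At one allyl end stand -0.26 e on C1 at the reactant end of the path and -0.15 e on C1 at the transition state. At the other allyl end stand -0.40 e on C2 at the reactant end of the path and -0.29 e on C2 at the transition state.

The look of the transition state is the next question. For the two bonds drawn as changing, the structure has C1-O7 with a bond order of 0.38 and C2-Se6 with a bond order of 0.46. Around them it has C3-C2 with a bond order of 1.37, C1-C3 with a bond order of 1.46 and Se6-O7 with a bond order of 1.16. Set against the two ends of the path, C1-O7 has made 37% of its change in bond order, and C2-Se6 has made 43% of its change in bond order. The two forming and breaking bonds have made 40% of their change in bond order on average. The blind forecast that the transition state would be early holds: the transition state is early.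

The energies remain. What follows is electronic energy at ωB97M-V/def2-TZVP on geometries from B3LYP-D3(BJ)/def2-SVP in the gas phase, with each barrier counted from the reactant at its lowest located minimum, wherever nothing else is named. The step comes with a -13.0 kcal/mol reaction energy in electronic energy between the reactant and the product, each at its lowest located minimum at ωB97M-V/def2-TZVP//B3LYP-D3(BJ)/def2-SVP in the gas phase.

A continuum medium can be tried on the saddle point and its reactant. Going from the gas phase to a conductor-like polarizable continuum model of acetonitrile at B3LYP-D3(BJ)/def2-SVP, in electronic energy, raises the barrier, counted from the reactant at its lowest located minimum, by 1.8 kcal/mol. Going from the gas phase to the SMD (solvation model based on density) continuum model of acetonitrile at B3LYP-D3(BJ)/def2-SVP, in electronic energy, raises the barrier, counted from the reactant at its lowest located minimum, by 1.4 kcal/mol. Going from the gas phase to a conductor-like polarizable continuum model of toluene at B3LYP-D3(BJ)/def2-SVP, in electronic energy, moves the barrier, counted from the reactant at its lowest located minimum, by 0.9 kcal/mol: the two values count as about the same. Going from the gas phase to the SMD (solvation model based on density) continuum model of toluene at B3LYP-D3(BJ)/def2-SVP, in electronic energy, moves the barrier, counted from the reactant at its lowest located minimum, by 0.4 kcal/mol: the two values count as about the same.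

The last item is the barrier itself, level by level. With the saddle point and the minima on both sides kept as optimised at B3LYP-D3(BJ)/def2-SVP, the barrier in electronic energy above the reactant at its lowest located minimum in the gas phase comes to 11.3 kcal/mol at B3LYP-D3(BJ)/def2-SVP, 11.1 kcal/mol at B3LYP/6-31G(d), 15.6 kcal/mol at PBE0-D3(BJ)/def2-TZVP, 19.3 kcal/mol at ωB97X-D/def2-TZVP and 17.5 kcal/mol at ωB97M-V/def2-TZVP. The blind forecast of 14.0 kcal/mol for the barrier in electronic energy above the reactant at its lowest located minimum at ωB97M-V/def2-TZVP//B3LYP-D3(BJ)/def2-SVP in the gas phase proved 3.5 kcal/mol too low.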